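`Clc1ccc(/[CH:3]=[CH:2]\[CH2:1][O:5][C:7]#[N:8])cc1>>Clc1ccc([C@H:3]([N:8]=[C:7]=[O:5])[CH:2]=[CH2:1])cc1`

`CC(C)O/[CH:3]=[CH:2]\[CH2:1][O:5][C:7]#[N:8]>>CC(C)O[C@@H:3]([CH:2]=[CH2:1])[N:8]=[C:7]=[O:5]`

The two reactions shown share their class: either one, taken from left to right as drawn, is a [3,3]-sigmatropic rearrangement of an allylic cyanate or thiocyanate to an isocyanate or isothiocyanate.

A single group differs between the two reactions: the substituent on C3 is a 4-chlorophenyl ring in the 4-chlorophenyl member and an isopropoxy group, bound through its oxygen, in the isopropoxy member. The left-hand side of each reaction is an allylic cyanate, in which the methylene carbon C1 carries O5 and O5 carries the cyano group, C7 and N8. The right-hand side is an isocyanate, in which C3 bears the nitrogen of the isocyanate group and C1 is the methylene end of a vinyl group. The bonds are the same in both members. N8-C3 is the new bond of the right-hand side, and O5-C1 is lost. C2-C3 drops to a single bond, and C1-C2 rises to a double bond. C7-O5 rises to a double bond, and N8-C7, a triple bond on the left-hand side, is a double bond on the right-hand side. On both sides, the changed group stands directly on C3, an atom whose bonds change: on the left-hand side as a substituent of the alkene, and on the right-hand side beside N8 on the same carbon.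

Reaction energies are ranked with their signs, the more negative being the lower, and not ranked at 1.0 kcal/mol or less apart; the reaction energies compared are electronic ones, for the gas phase; one definition serves both members: right-hand side less left-hand side, taken between the reactant and the product, each at its lowest located minimum; the four numbers rest on the structures optimised at B3LYP-D3(BJ)/def2-SVP.

The 4-chlorophenyl member's reaction energy at B3LYP-D3(BJ)/def2-SVP amounts to -27.6 kcal/mol, the isopropoxy member's to -25.0 kcal/mol; the difference comes to 2.6 kcal/mol, and the lower value belongs to the 4-chlorophenyl member.

Taken at ωB97M-V/def2-TZVP, the reaction energy is -25.1 kcal/mol in the 4-chlorophenyl member's case and -23.0 kcal/mol in the isopropoxy member's, so that the 4-chlorophenyl member lies 2.1 kcal/mol lower.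

Run the isopropoxy member's reaction forwards and the 4-chlorophenyl member's backwards, on paper: the energy of that exchange is the isopropoxy member's reaction energy less the 4-chlorophenyl member's.

The step from B3LYP-D3(BJ)/def2-SVP to ωB97M-V/def2-TZVP changes the reaction energy of the 4-chlorophenyl member by +2.5 kcal/mol and that of the isopropoxy member by +2.0 kcal/mol; the difference was +2.6 kcal/mol and becomes +2.1 kcal/mol: a change of 0.5 kcal/mol.

For 206 pairs from 148 reactions of the class, one reaction energy shifts by 4.2 kcal/mol and a pair's difference by 0.5 kcal/mol (median sizes); in eight pairs out of ten the difference changes by 1.3 kcal/mol at most; 152 pairs can be ranked at B3LYP-D3(BJ)/def2-SVP, and at ωB97M-V/def2-TZVP the ranking is unchanged in 146, reversed in none and lost, as too close, in 6; this pair was itself counted.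

On a further pair from this class, the difference at ωB97M-V/def2-TZVP can be put equal to the one at B3LYP-D3(BJ)/def2-SVP, a rule that is off by 1.3 kcal/mol or less eight times out of ten; the ranking is kept in 146 of 152 ranked pairs; the 0.5 kcal/mol of a difference compares with 4.2 kcal/mol for a reaction energy on its own: at least double; whether either level is right in itself, these counts do not say.

For this pair the rule is off by 0.5 kcal/mol, a miss within the 1.3 kcal/mol that covers eight pairs in ten; at B3LYP-D3(BJ)/def2-SVP as at ωB97M-V/def2-TZVP, the lower reaction energy belongs to the 4-chlorophenyl member.

How often such an estimate holds was counted on some computed cases of the class; for further cases it may hold less often.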